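Notes on this one, for later use. Start with `C[NH:1][OH:7]`: N1 carries a methyl group and H1, and its other neighbour is O7, which carries H7. In `C[C:2](=[O:6])O`, C2 carries a methyl group and a hydroxyl group and is double-bonded to O6. Comparing the two sides, both of those hydrogens cross over to the acid: H1 goes to C2 and H7 goes to O6. So H1-C2 and H7-O6 form, while N1-H1 and O7-H7 break. N1-O7 rises to a double bond, which leaves `C[N:1]=[O:7]`. C2-O6 drops to a single bond, which leaves `C[CH:2](O)[OH:6]`, where C2 holds two hydroxyl groups, its methyl group and the former H1.

The saddle point and the minima on both sides were optimised at B3LYP-D3(BJ)/def2-SVP in the gas phase. At the saddle point, the reacting atoms form a ring of six atoms. On those geometries, B3LYP/def2-SVP and ωB97M-V/def2-TZVP are single points.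

So the open questions for this one saddle point: what does each change of level do to the barrier, how high is the barrier at each level, and what is the reaction energy at each? Unless something else is named, an energy here is an electronic energy at B3LYP-D3(BJ)/def2-SVP in the gas phase, and a barrier is counted from the separated molecules.

Staying with the basis set of the geometry's own level, in electronic energy in the gas phase, the change from B3LYP-D3(BJ)/def2-SVP to B3LYP/def2-SVP//B3LYP-D3(BJ)/def2-SVP raises the barrier, counted from the separated molecules, by 4.5 kcal/mol. For the level with its own functional and its own basis set, in electronic energy in the gas phase, the change from B3LYP-D3(BJ)/def2-SVP to ωB97M-V/def2-TZVP//B3LYP-D3(BJ)/def2-SVP raises the barrier, counted from the separated molecules, by 11.9 kcal/mol.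

As for the heights themselves, keeping the structures of the saddle point and of the minima on both sides as B3LYP-D3(BJ)/def2-SVP gave them, the barrier in electronic energy above the separated molecules in the gas phase is 40.0 kcal/mol at B3LYP-D3(BJ)/def2-SVP, 44.4 kcal/mol at B3LYP/def2-SVP and 51.9 kcal/mol at ωB97M-V/def2-TZVP.

The other end of the step is the pair `CN=O` and `CC(O)O`, and the question there is how its energy stands against the starting pair. The calculation gives a reaction energy of 30.8 kcal/mol in electronic energy between the separate, relaxed molecules of the two sides at B3LYP-D3(BJ)/def2-SVP in the gas phase. Beside it stands a reaction energy of 31.0 kcal/mol in electronic energy between the separate, relaxed molecules of the two sides at B3LYP/def2-SVP//B3LYP-D3(BJ)/def2-SVP in the gas phase. The third value is a reaction energy of 29.9 kcal/mol in electronic energy between the separate, relaxed molecules of the two sides at ωB97M-V/def2-TZVP//B3LYP-D3(BJ)/def2-SVP in the gas phase.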